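`C[C@:7]1(c2cc(F)cc(F)c2)[CH:9]=[CH:6][CH2:3][S:5]1(=O)=O>>C/[C:7](c1cc(F)cc(F)c1)=[CH:9]\[CH:6]=[CH2:3].O=[S:5]=O`

`CC(C)C[C@@:7]1(C)[CH:9]=[CH:6][CH2:3][S:5]1(=O)=O>>CC(C)C/[C:7](C)=[CH:9]/[CH:6]=[CH2:3].O=[S:5]=O`

Read from left to right, both reactions drawn here are of one class: each is a cheletropic loss of sulfur dioxide from a 3-sulfolene to a diene.

In both the 3,5-difluorophenyl member and the isobutyl member, the starting molecule has a five-membered ring of one sulfur atom and four carbon atoms, and the sulfur carries two doubly bonded oxygen atoms. Going round the ring, S5 is joined to the methylene carbon C3, C3 to C6, C6 by a double bond to C9, C9 to the quaternary carbon C7, and C7 back to S5. C6 and C9 each carry one hydrogen, and C7 carries a methyl group in both members.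

The bonds C7-S5 and C3-S5 break in the same step, and S5 leaves the ring with its two oxygen atoms. The drawing marks no bond as forming. C7-C9 rises to a double bond, C6-C3 rises to a double bond, and C9-C6 drops to a single bond. The products are sulfur dioxide, identical for both members, and an open-chain diene whose four-carbon backbone runs C3, C6, C9, C7.

The one group changed is the other substituent on C7: a 3,5-difluorophenyl ring in the 3,5-difluorophenyl member, an isobutyl group in the isobutyl member. It stands directly on a reacting atom, the carbon whose bond to S5 breaks, and it remains on C7 in the diene.

The geometries come from the gas phase for both media; electronic energy and the level B3LYP-D3(BJ)/def2-SVP hold for every barrier here; a barrier means, for both members, the height above the reactant at its lowest located minimum; no lower barrier is named where the two lie within 1.0 kcal/mol. In the gas phase the calculation gives 18.0 kcal/mol for the 3,5-difluorophenyl member and 22.5 kcal/mol for the isobutyl member; the 3,5-difluorophenyl member's is the lower by 4.5 kcal/mol. The 3,5-difluorophenyl member's barrier stands at 19.2 kcal/mol and the isobutyl member's at 22.8 kcal/mol in a conductor-like polarizable continuum model of acetonitrile: the 3,5-difluorophenyl member has the lower one, by 3.6 kcal/mol. Set against the gas phase, the conductor-like model of acetonitrile moves the 3,5-difluorophenyl member's barrier by +1.2 kcal/mol and the isobutyl member's by +0.3 kcal/mol; the gap between the two, counted as the isobutyl member's barrier less the 3,5-difluorophenyl member's, changes from +4.5 kcal/mol to +3.6 kcal/mol, by 0.9 kcal/mol. Over 397 counted pairs, made of 293 reactions of this class, the sizes of the moves have these medians: 0.9 kcal/mol for a barrier, 0.7 kcal/mol for a gap; for eight of ten gaps the move is 1.5 kcal/mol or less; 225 of the pairs have a gap that is called in the gas phase: in the conductor-like model of acetonitrile the order is kept in 173 of these, turned round in 1 and too close to call in 51; this pair is one of those counted. If a further pair of this class is in question, the gap in the conductor-like model of acetonitrile is usually found within 1.5 kcal/mol of the gap in the gas phase; the barriers themselves move somewhat further: 0.9 kcal/mol in the median against 0.7 kcal/mol, less than twice as far; how true the continuum model is lies outside these numbers. Worked on this pair: a move of 0.9 kcal/mol, within the 1.5 kcal/mol that eight of ten keep; and the order stands: the lower barrier is the 3,5-difluorophenyl member's in the gas phase and in the conductor-like model of acetonitrile.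

How often such an estimate holds was counted on some computed cases of the class; for further cases it may hold less often.

On the same geometries the more reliable ωB97M-V/def2-TZVP gives gas-phase barriers of 32.4 kcal/mol for the 3,5-difluorophenyl member and 36.0 kcal/mol for the isobutyl member.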